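`[Pd+:5]<-1([c:2]2cc(/C=C/c3ncc(n3CCO)[N+](=O)[O-])ccc2)(<-[CH2:1]=[CH:3]1C#N)(<-[P:4](C)(C)C)<-[P:6](C)(C)C`

You asked what this step does. Begin with what stays put on both sides: the nitrile on C3, the benzene ring that holds C2, and the nitroimidazole with its hydroxyethyl arm on a ring nitrogen. A carbon-carbon double bond joins that imidazole to the benzene ring, meta to C2.

`[Pd+:5]<-1([c:2]2cc(/C=C/c3ncc(n3CCO)[N+](=O)[O-])ccc2)(<-[CH2:1]=[CH:3]1C#N)(<-[P:4](C)(C)C)<-[P:6](C)(C)C>>[Pd+:5]<-1<-2([C@H:3](C#N)[CH2:1][c:2]13[cH]2ccc(c3)/C=C/c1n(CCO)c(cn1)[N+](=O)[O-])(<-[P:4](C)(C)C)<-[P:6](C)(C)C`

In kind, the step is an insertion of an alkene into a bond between cationic palladium and an aryl carbon. At the start Pd5 bears two trimethylphosphine ligands. The energies and coordinates were computed with OrbMol v2 (a neural network potential). In the drawing C2-C1 forms while Pd5-C1 breaks and Pd5-C2 loosens.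

Now read the two sides of the drawing. On the first side, C1 and C3 together form the alkene held by Pd5, and C1 is a methylene carbon. On the second side, that methylene sits between C3 and C2, while C3 carries the nitrile, a hydrogen and a bond to Pd5, which makes it a stereocentre.

The drawing leaves some things open. Which atoms face each other across the metal? On Pd5, C2 lies opposite P6 at the start and C3 opposite P4 at the end; forms with the ligands rearranged were left out. Does the alkene have to turn before the step begins? At the start the alkene already lies in the plane of the other ligands, and the cost of turning it from an upright form is not counted. Does the ring let go of the metal once it has moved? At the end the ring that moved is held side-on by Pd5, through C2 and a neighbouring carbon, drawn as two arrows.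

Next, follow the atoms through the three points. How far does the aryl carbon travel to reach C1? C2-C1 runs from 2.60 Å through 2.07 Å in the transition state to 1.52 Å. How far does it slip from the metal on the way? Pd5-C2 moves from 2.06 Å in the first minimum to 2.15 Å at the transition state. Does C1 stay in touch with Pd5? Pd5-C1 reads 2.34 Å at the saddle, against 2.41 Å in the first minimum and 2.72 Å in the second minimum. What becomes of the alkene bond itself? C3-C1 moves from 1.36 Å in the first minimum to 1.42 Å in the transition structure and to 1.53 Å in the second minimum. And how does C3 sit on the metal? At the saddle point Pd5-C3 is 2.14 Å, in the second minimum 2.08 Å. Does the angle at the metal tighten? The angle C2-Pd5-C3 is 104° in the first minimum and 91° at the transition state. How do the phosphines answer? At the transition state Pd5-P6 stands at 2.34 Å; it is 2.43 Å in the first minimum and 2.26 Å in the second minimum. Pd5-P4 moves from 2.30 Å through 2.33 Å in the transition structure to 2.39 Å.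

That leaves the energies.

OrbMol v2 imitates ωB97M-V/def2-TZVPD, and a small network trained at that level on like steps corrected the electronic energies. The system bears one positive charge overall, and the counterion was left out. Gas-phase electronic energy is meant, counted from the first minimum. The step passes over a 4.7 kcal/mol barrier. A single initial conformer stands behind the barrier. The end lies 24.7 kcal/mol below the start. Only this step of the cycle was computed.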